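In `CC[C@@H:9](c1ccncc1)[C:7](=O)[CH:4]=[N+:3]=[N-:6]>>CC[C@@H:9](c1ccncc1)[CH:4]=[C:7]=O.[N:3]#[N:6]`, the reactant is a ketone whose carbonyl carbon C7 stands between two carbons, C4 and C9. C9 is a saturated carbon: it carries an ethyl group, one hydrogen and a pyridine ring, joined through the ring carbon opposite the ring nitrogen. The pyridine ring has six atoms, one of them nitrogen, and none of its atoms takes part in the drawn change. C4 carries one hydrogen and the diazo group, in which N3 is bound to C4 and bears the formal positive charge, while the terminal N6 bears the formal negative charge. One molecule goes in and two come out, a ketene and dinitrogen. C4-N3 breaks, which releases N3 and N6 as dinitrogen, and N3-N6 rises to a triple bond. C9-C7 breaks and C9-C4 forms: the carbon C9, with its ethyl group and pyridine ring, passes from C7 to C4. C7-C4 rises to a double bond. In the ketene, C4 bears C9 and its hydrogen, and C7 bears C4 and the oxygen alone.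

47 reactions that we have computed ourselves make up a card (a summary in numbers, counted over reactions of one class) of this reaction's class: each is, as drawn, a Wolff rearrangement; they all start from a diazoketone whose carbonyl carbon is bound to a CH2 group or a saturated CH group. A barrier counts from the minimum at the reactant end of the path; all energies are electronic, at ωB97M-V/def2-TZVP//B3LYP-D3(BJ)/def2-SVP in the gas phase. On the card the middle eight tenths of the barriers run from 32.7 kcal/mol to 37.0 kcal/mol, around a median of 33.9 kcal/mol. For a member left out, the estimate by the others' median lies 1.4 kcal/mol from its calculated barrier on the mean; it comes within two kcal/mol for 81% of the members. Estimated from the other members alone, this reaction's barrier is 33.9 kcal/mol. The calculation on this reaction itself puts the barrier at 33.8 kcal/mol. This reaction's barrier falls inside the span of eight of ten of the card's barriers. The estimate came out 0.1 kcal/mol too high, a miss smaller than the card's mean error of 1.4 kcal/mol. At the saddle point, eight of ten of the card's reactions show C9-C4 at 2.21 Å to 2.28 Å; estimate 2.24 Å, calculation 2.24 Å; eight of ten of the card's reactions show C9-C7 at 1.59 Å to 1.66 Å; estimate 1.61 Å, calculation 1.61 Å; eight of ten of the card's reactions show C4-N3 at 2.09 Å to 2.22 Å; estimate 2.16 Å, calculation 2.16 Å.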